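`[H]/[N:7]=[C:6](\N(C)N)[CH:3](O)[C:4]#N`

Four atoms make up the ring in which everything changes: C3, C6, N7 and C4. In the reactant `[H]/[N:7]=[C:6](\N(C)N)[CH:3](O)[C:4]#N` three of them form a chain. C3 carries a hydroxyl group, a hydrogen and the cyano carbon C4. C6 is the amidine carbon, bearing the methylhydrazine nitrogen and doubly bonded to N7, which holds one hydrogen. C4 hangs off C3 as the carbon of the nitrile.

In the product `CN(N)/[C:6]([NH:7][C:4]#N)=[CH:3]\O` the cyano group sits on nitrogen. Reading the two drawings side by side, N7-C4 forms and C3-C4 breaks. C3-C6 rises to a double bond, and C6-N7 drops to a single bond. The nitrile triple bond, the hydroxyl group and the hydrazine part are drawn the same on both sides. The cyano group is handed from carbon to nitrogen, one atom apart, which closes the ring of four at the saddle point.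

What does that small ring look like at the top? How close is C4 to each of its two partners there? The calculation gives 1.47 Å for N7-C4 and 1.90 Å for C3-C4 at the transition state.

Distances alone do not tell how much bonding is present. A word on the yardstick: by bond order is meant the Wiberg bond order in the IAO basis, by charge the IAO charge, at B3LYP-D3(BJ)/def2-SVP on the data set's geometries. On the two bonds to the cyano carbon: N7-C4 stands at 74% of its change in bond order at the transition state, and C3-C4 stands at 51% of its change in bond order. The calculation also finds that the two forming and breaking bonds have made 63% of their change in bond order on average. As for which side the saddle point looks like, this is a late transition state.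

And the two bonds of the backbone, which swap their double-bond character between the drawings? For these the calculation gives a bond order of 1.10 for C3-C6 at the transition state and a bond order of 1.31 for C6-N7.

Does the wandering cyano carbon carry charge while it is held between C3 and N7? The calculation shows C4 with a charge of 0.13 e, C3 with a charge of -0.10 e and N7 with a charge of -0.30 e.

Now to what a synthetic chemist wants to know: what does this shift cost? On the energies, unless something else is named, an energy here is an electronic energy at B3LYP-D3/TZVP in the gas phase, and a barrier is counted from the reactant as the data set optimised it on its own. The energies are the RGD1 data set's own, at B3LYP-D3/TZVP; the set assigned the saddle point to this reaction with a trained classifier and reports no path followed from it at a DFT level; bond orders and charges are ours, at B3LYP-D3(BJ)/def2-SVP on the data set's geometries. For the forward step the calculation gives a barrier of 60.4 kcal/mol in electronic energy at B3LYP-D3/TZVP in the gas phase (above the reactant as the data set optimised it on its own). How do the carbon-bound and the nitrogen-bound cyano compounds compare? The calculation gives a reaction energy of 17.1 kcal/mol in electronic energy at B3LYP-D3/TZVP in the gas phase (between the molecules of the two sides, each as the data set optimised it on its own). For the way back, from the cyanamide to the cyanohydrin, the calculation finds a 43.3 kcal/mol reverse barrier in electronic energy at B3LYP-D3/TZVP in the gas phase (above the product as the data set optimised it on its own).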